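`Clc1c[n:5][c:7]([N:2]=[N+:9]=[N-:4])cn1>>Clc1c[n:5]2[n:4][n:9][n:2][c:7]2cn1`

`c1c[n:5][c:7]([N:2]=[N+:9]=[N-:4])cn1>>c1c[n:5]2[n:4][n:9][n:2][c:7]2cn1`

Each of the two reactions drawn here, read from left to right, is an azide-tetrazole ring closure.

The reacting atoms are the same in the chloro member and the hydrogen member. Each starting molecule is a pyrazine, a six-membered ring with two nitrogen atoms opposite one another, and it carries an azide group, the chain N2, N9, N4, on the ring carbon C7. C7 is bonded to the ring nitrogen N5. N2 is the azide atom attached to C7, N9 is the central atom with a formal positive charge, and N4 is the terminal atom with a formal negative charge. In both reactions N5-N4 forms and closes a ring, and no bond breaks as drawn. The C7-N2 bond gains double-bond character. The new ring holds five atoms, N5, N4, N9, N2 and C7, and shares N5 and C7 with the six-membered ring. Each product is an uncharged fused bicycle, a tetrazole joined to the pyrazine ring.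

One group separates the two members. On the ring carbon opposite C7, the chloro member bears a chlorine atom and the hydrogen member a hydrogen atom. No bond of that carbon changes in either reaction, and it is bonded to none of the reacting atoms: one ring carbon stands between it and N5.

Two barriers that lie 1.0 kcal/mol or less apart count as too close to call; for either member a barrier is the height above the reactant at its lowest located minimum; the energies in both media rest on the geometries optimised in the gas phase; every barrier below is an electronic energy at B3LYP-D3(BJ)/def2-SVP.

In the gas phase the calculation gives 23.2 kcal/mol for the chloro member and 21.6 kcal/mol for the hydrogen member, a gap of 1.6 kcal/mol with the hydrogen member as the lower.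

In a conductor-like polarizable continuum model of acetonitrile one finds a barrier of 21.9 kcal/mol for the chloro member and of 20.2 kcal/mol for the hydrogen member: the two lie 1.7 kcal/mol apart, and the hydrogen member has the lower barrier.

From the gas phase to the conductor-like model of acetonitrile the chloro member's barrier moves by -1.3 kcal/mol and the hydrogen member's by -1.4 kcal/mol; the hydrogen member's barrier less the chloro member's makes a gap of -1.6 kcal/mol before the change and of -1.7 kcal/mol after, a move of 0.1 kcal/mol.

Taking the counted pairs of the class together, 442 pairs of 386 reactions, a gap moves by 0.3 kcal/mol in the median where a barrier moves by 1.0 kcal/mol (sizes alone), and by 0.5 kcal/mol or less in eight pairs of ten; among the 85 pairs with a called gap in the gas phase the order is the same in the conductor-like model of acetonitrile for 62, the other way round for none and too close to call for 23; this pair is among those counted.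

Should a further pair of this class come up, carry the gap over from the gas phase to the conductor-like model of acetonitrile unchanged and allow 0.5 kcal/mol, which covers eight cases of ten; a barrier by itself moves by 1.0 kcal/mol in the median, at least twice as far as a gap (0.3 kcal/mol); these numbers leave aside how near the continuum model comes to the truth.

Worked on this pair: a move of 0.1 kcal/mol, within the allowance of 0.5 kcal/mol; the pair's order holds: the hydrogen member has the lower barrier in the gas phase and in the conductor-like model of acetonitrile.

How often such an estimate holds was counted on some computed cases of the class; for further cases it may hold less often.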